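The forecaster could see the drawn structures, the bonds that change, the level and the medium. It could see no energy, no length and no bond order from the calculation.

What do the structures show? The open chain is `C[C:7](C)=[N:2]/[C:8](N)=[CH:3]/C` and the ring is `C[C:7]1(C)[N:2]=[C:8](N)[CH:3]1C`. C7 carries two methyl groups and is doubly bonded to N2. N2 is singly bonded to C8, which carries the amino group. C8 is doubly bonded to C3, which carries one methyl group. C7-C3 forms, and a ring of four atoms closes. C7-N2 drops to a single bond. C8-N2 rises to a double bond. C8-C3 drops to a single bond.

How high would the barrier be? The forecaster reasoned that this is a ring closure of a four-atom conjugated chain with four electrons. It thought that such a closure in an all-carbon chain demands a high activation. The nitrogen in the chain and the amino group were expected to do little to bring it down. The forecaster held that the substituted small ring would push the barrier up further.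

Where along the path would the saddle point lie? The forecaster reasoned that the small ring would be costly to make. It thought that the open chain would be held down by the amino group feeding the conjugated chain. The forecaster concluded that the step should run uphill and that the transition state should therefore be late. It expected the new bond between the two ends to be already fairly short for a carbon-carbon bond in the making.

Now to what the calculation gives for the geometry. At the saddle point it places C7-C3 at 2.21 Å at the transition state, and in the closed ring it places C7-C3 at 1.58 Å at the product end of the path. The course is simple: the path runs in one stage.

How far have the bonds changed at that point? A word on the measures: the charges are IAO charges and the bond orders are of Wiberg's kind, in the IAO basis, at B3LYP-D3(BJ)/def2-SVP. The calculation gives a C7-C3 bond order of 0.48 at the transition state, and C7-C3 stands at 48% of its change in bond order. Around the ring it finds a C8-C3 bond order of 1.26, a C8-N2 bond order of 1.43 and a C7-N2 bond order of 1.31.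

What of the energies? The convention is this: unless something else is named, an energy here is an electronic energy at M06-2X/def2-TZVP on geometries from B3LYP-D3(BJ)/def2-SVP in the gas phase, and a barrier is counted from the minimum at the reactant end of the path. The calculation gives a barrier of 35.6 kcal/mol in electronic energy above the minimum at the reactant end of the path at M06-2X/def2-TZVP//B3LYP-D3(BJ)/def2-SVP in the gas phase. For the whole step it gives a reaction energy of -1.4 kcal/mol in electronic energy between the minima at the two ends of the path at M06-2X/def2-TZVP//B3LYP-D3(BJ)/def2-SVP in the gas phase. At this level and between these minima, the guess that the step would run uphill does not hold.

The guesses can now be taken one by one. On the height of the climb, the blind forecast of 42.0 kcal/mol for the barrier in electronic energy above the minimum at the reactant end of the path at M06-2X/def2-TZVP//B3LYP-D3(BJ)/def2-SVP in the gas phase came out 6.4 kcal/mol too high. On the place of the saddle point, the blind forecast that the transition state would be late does not hold: the saddle point is central. On the new bond, the blind forecast of 2.15 Å for C7-C3 at the transition state came out 0.06 Å too short, which counts as a hit.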